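The case is this dye: `Fc1c(N)c([c:8]([c:3](-[c:7]2[c:9]([F:6])c(F)c(N/N=C3/C(=Cc4c(c(cc(c4)S(O)(=O)=O)N)C3=O)S(=O)(=O)O)c(F)[c:2]2[F:4])[c:1]1[F:10])[F:5])F` From the amino group at one end, the eye crosses two fused six-membered rings that carry a pair of sulfonic acid groups and a ketone, then follows the hydrazone nitrogens into a benzene ring bearing four fluorines. At the far side of that ring stands C7, bonded through C7-C3 to a second fluorinated benzene ring, which ends in another amino group. The same drawing serves for start and end, with every bond intact. The step is a biaryl-type turn through the plane. Of the four atoms beside the axis, C2 bears a fluorine, C9 bears a fluorine, C8 bears a fluorine and C1 bears a fluorine. Both geometries and energies were produced by OrbMol v2 (a neural network potential).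

The forecaster, given only the drawing and the motion, began with the flat form, where the fluorine on C2 was pressed against that on C1 and the fluorine on C9 against that on C8, both at once and each well inside the comfortable distance between two fluorines. It counted the repulsion of their electron-rich lone pairs and the dipole repulsion of carbon-fluorine bonds lying in nearly parallel directions. Neighbouring fluorines, it reasoned, kept these ortho atoms from bending back, leaving relief to splayed central angles, a stretched C7-C3 and puckered rings. Conjugation between electron-poor rings offered little compensation, and it therefore placed the minimum well away from flat, yet short of perpendicular, fluorine being small and some overlap still useful. The distant amino group and the dye portion were judged to polarise the rings only slightly, the clash being local. It then priced each fluorine contact after relaxation, added the two for the barrier, and took this route through the plane as the higher of the two rotational routes, though passable at elevated temperature.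

The potential approximates ωB97M-V/def2-TZVPD. The geometry of the path comes first. At the outset the angle between the two ring planes is about 60°, at the top 1°, at the finish about 60°. The forecast of 60° for the twist at the start met the computed value. The forecast placed relief in the central bond and its angles, and the path gives both. At the outset C7-C3 is 1.48 Å, at the top 1.51 Å, at the finish 1.48 Å. At the outset the angle C7-C3-C1 is 122°, at the top 125°, at the finish 122°. The arrangement at the summit follows. At the top C2 faces C1 and C9 faces C8. The torsion angle C2-C7-C3-C8 is 180° at the top. At the top, where C2 meets C1, F4···F10 is down to 2.26 Å, and where C9 passes C8, F6···F5 closes to 2.26 Å at the top. The energies complete the account. The scale is gas-phase electronic energy, from the starting minimum. The calculated path crests at a barrier of 25.5 kcal/mol. The path was followed from one starting conformer. The end lies at 0.0 kcal/mol against the start, which counts as level. For the barrier the forecast stood at 17.0 kcal/mol, 8.5 kcal/mol too low. One ring is symmetric about the axis in the drawing, so a turn in the opposite sense brings equivalent atoms together; it was not computed.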